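The ring of atoms in which the bonds change has to be read off the reaction as drawn: `COC/[CH:1]=[CH:2]/[CH:3]=[CH2:9].c1coc(C[CH:5]=[O:4])n1>>COC[C@H:1]1[CH:2]=[CH:3][CH2:9][O:4][C@@H:5]1Cc1ncco1`. As drawn, from left to right, this step is a hetero-Diels-Alder reaction of a diene with a heterodienophile. At the saddle point the reacting atoms form a ring of six, C1, C2, C3 and C9 from the diene with C5 and O4 from the heterodienophile, and the shape is exo. C1 carries the methoxymethyl group, and C5 carries the methylene link to the five-membered ring. What has to change around the ring? C1-C5 forms and C9-O4 forms. C2-C3 rises to a double bond, C1-C2 drops to a single bond, C3-C9 drops to a single bond and C5-O4 drops to a single bond.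

Where do the structures come from? The saddle point and the minima on both sides were optimised at B3LYP-D3(BJ)/def2-SVP, and every other level here is a single point on those structures. Questions stay open. How high is the barrier at each level? What reaction energy does each level give? How far does each barrier lie from the value at the level that produced the structures?

The level is B3LYP-D3(BJ)/def2-SVP in the gas phase, the energies are given in electronic energy and a barrier is counted from the separated molecules, unless something else is named. The starting number is a barrier of 16.3 kcal/mol in electronic energy above the separated molecules at B3LYP-D3(BJ)/def2-SVP in the gas phase. What does another basis set give on the same structures? The calculation arrives at a barrier of 15.7 kcal/mol in electronic energy above the separated molecules at B3LYP-D3(BJ)/6-31G(d)//B3LYP-D3(BJ)/def2-SVP in the gas phase. A different method has to be tested too, and here the answer is a barrier of 19.2 kcal/mol in electronic energy above the separated molecules at M06-2X/6-31G(d)//B3LYP-D3(BJ)/def2-SVP in the gas phase. The next single point yields a barrier of 22.6 kcal/mol in electronic energy above the separated molecules at M06-2X/6-311+G(d,p)//B3LYP-D3(BJ)/def2-SVP in the gas phase. One further method remains to be checked, and it begins with a barrier of 19.8 kcal/mol in electronic energy above the separated molecules at ωB97X-D/def2-SVP//B3LYP-D3(BJ)/def2-SVP in the gas phase. The last of the series brings a barrier of 23.2 kcal/mol in electronic energy above the separated molecules at ωB97X-D/6-311+G(d,p)//B3LYP-D3(BJ)/def2-SVP in the gas phase.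

Now the reaction energies, level by level in the same order. The starting level yields a -30.0 kcal/mol reaction energy in electronic energy between the separate, relaxed molecules of the two sides at B3LYP-D3(BJ)/def2-SVP in the gas phase. Next stands a -29.9 kcal/mol reaction energy in electronic energy between the separate, relaxed molecules of the two sides at B3LYP-D3(BJ)/6-31G(d)//B3LYP-D3(BJ)/def2-SVP in the gas phase. The third value is a -36.1 kcal/mol reaction energy in electronic energy between the separate, relaxed molecules of the two sides at M06-2X/6-31G(d)//B3LYP-D3(BJ)/def2-SVP in the gas phase. Then comes a -30.8 kcal/mol reaction energy in electronic energy between the separate, relaxed molecules of the two sides at M06-2X/6-311+G(d,p)//B3LYP-D3(BJ)/def2-SVP in the gas phase. The fifth entry is a -35.7 kcal/mol reaction energy in electronic energy between the separate, relaxed molecules of the two sides at ωB97X-D/def2-SVP//B3LYP-D3(BJ)/def2-SVP in the gas phase. The series closes with a -29.5 kcal/mol reaction energy in electronic energy between the separate, relaxed molecules of the two sides at ωB97X-D/6-311+G(d,p)//B3LYP-D3(BJ)/def2-SVP in the gas phase.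

That leaves the distance of each barrier from the reference, and each one has to be stated separately. Taking the levels in the same order, with B3LYP-D3(BJ)/def2-SVP as the reference, B3LYP-D3(BJ)/6-31G(d)//B3LYP-D3(BJ)/def2-SVP moves the barrier, counted from the separated molecules, by no more than 0.6 kcal/mol, in electronic energy in the gas phase: the two values count as about the same. Next, with B3LYP-D3(BJ)/def2-SVP as the reference, M06-2X/6-31G(d)//B3LYP-D3(BJ)/def2-SVP gives a barrier, counted from the separated molecules, that is 2.9 kcal/mol higher, in electronic energy in the gas phase. Then, with B3LYP-D3(BJ)/def2-SVP as the reference, M06-2X/6-311+G(d,p)//B3LYP-D3(BJ)/def2-SVP gives a barrier, counted from the separated molecules, that is 6.3 kcal/mol higher, in electronic energy in the gas phase. For the fifth level in the series, with B3LYP-D3(BJ)/def2-SVP as the reference, ωB97X-D/def2-SVP//B3LYP-D3(BJ)/def2-SVP gives a barrier, counted from the separated molecules, that is 3.5 kcal/mol higher, in electronic energy in the gas phase. And for the sixth, with B3LYP-D3(BJ)/def2-SVP as the reference, ωB97X-D/6-311+G(d,p)//B3LYP-D3(BJ)/def2-SVP gives a barrier, counted from the separated molecules, that is 6.9 kcal/mol higher, in electronic energy in the gas phase.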